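Start with the ring of atoms in which the bonds change, and here is the step that holds it: `CO[c:2]1[cH:4][cH:9]o[cH:6]1.CC(=O)OC[CH:8]=[O:3]>>CO[C:2]1=[CH:4][C@H:9]2O[C@@H:6]1[C@H:8](COC(C)=O)[O:3]2`. At the saddle point, which is exo with the acetoxymethyl group as reference, the reacting atoms C6, C2, C4, C9, O3 and C8 form a ring of six atoms. As drawn, from left to right, this step is a hetero-Diels-Alder reaction of a diene with a heterodienophile.

Now read the drawing with me. In the diene, C2 carries the methoxy group, and C6 and C9 are the two carbons bonded to the ring oxygen. In the heterodienophile, C8 is doubly bonded to O3 and carries the acetoxymethyl group. Which new bonds do you see? C6-C8 forms and C9-O3 forms. C8-O3, C2-C6 and C4-C9 drop to single bonds, and C2-C4 rises to a double bond.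

Where were these structures found? The saddle point and the minima on both sides were optimised at B3LYP-D3(BJ)/def2-SVP, and every other level you meet today is a single point on those structures. So what is open? How high is the barrier at that level, and how far does the number differ from one level to another?

Energies are given in electronic energy at B3LYP-D3(BJ)/def2-SVP in the gas phase and a barrier is counted from the separated molecules, unless something else is named. Begin with the level of the optimisation. The calculation gives a 15.8 kcal/mol barrier at B3LYP-D3(BJ)/def2-SVP in the gas phase, in electronic energy, above the separated molecules. For the step as a whole, you have a -3.0 kcal/mol reaction energy at B3LYP-D3(BJ)/def2-SVP in the gas phase, in electronic energy, between the separate, relaxed molecules of the two sides.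

What does M06-2X/6-311+G(d,p) say? This single point yields an 18.2 kcal/mol barrier at M06-2X/6-311+G(d,p)//B3LYP-D3(BJ)/def2-SVP in the gas phase, in electronic energy, above the separated molecules. Beside it stands a -6.6 kcal/mol reaction energy at M06-2X/6-311+G(d,p)//B3LYP-D3(BJ)/def2-SVP in the gas phase, in electronic energy, between the separate, relaxed molecules of the two sides. In electronic energy in the gas phase, the change from B3LYP-D3(BJ)/def2-SVP to M06-2X/6-311+G(d,p)//B3LYP-D3(BJ)/def2-SVP raises the barrier, counted from the separated molecules, by 2.4 kcal/mol.

Keep that functional and change the basis set: what of M06-2X/def2-TZVP? Here you read a 19.7 kcal/mol barrier at M06-2X/def2-TZVP//B3LYP-D3(BJ)/def2-SVP in the gas phase, in electronic energy, above the separated molecules. The two sides are separated by a -5.1 kcal/mol reaction energy at M06-2X/def2-TZVP//B3LYP-D3(BJ)/def2-SVP in the gas phase, in electronic energy, between the separate, relaxed molecules of the two sides. In electronic energy in the gas phase, the change from B3LYP-D3(BJ)/def2-SVP to M06-2X/def2-TZVP//B3LYP-D3(BJ)/def2-SVP raises the barrier, counted from the separated molecules, by 3.9 kcal/mol.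

On to another functional, with the small basis set again: ωB97X-D/def2-SVP. Your number for the saddle point is a 17.0 kcal/mol barrier at ωB97X-D/def2-SVP//B3LYP-D3(BJ)/def2-SVP in the gas phase, in electronic energy, above the separated molecules. For the two sides, note a -7.2 kcal/mol reaction energy at ωB97X-D/def2-SVP//B3LYP-D3(BJ)/def2-SVP in the gas phase, in electronic energy, between the separate, relaxed molecules of the two sides. In electronic energy in the gas phase, the change from B3LYP-D3(BJ)/def2-SVP to ωB97X-D/def2-SVP//B3LYP-D3(BJ)/def2-SVP raises the barrier, counted from the separated molecules, by 1.2 kcal/mol.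

And with ωB97X-D/def2-TZVP? That single point yields a 20.2 kcal/mol barrier at ωB97X-D/def2-TZVP//B3LYP-D3(BJ)/def2-SVP in the gas phase, in electronic energy, above the separated molecules. Write next to it a -2.7 kcal/mol reaction energy at ωB97X-D/def2-TZVP//B3LYP-D3(BJ)/def2-SVP in the gas phase, in electronic energy, between the separate, relaxed molecules of the two sides. In electronic energy in the gas phase, the change from B3LYP-D3(BJ)/def2-SVP to ωB97X-D/def2-TZVP//B3LYP-D3(BJ)/def2-SVP raises the barrier, counted from the separated molecules, by 4.4 kcal/mol.

One level remains, PBE0-D3(BJ)/def2-TZVP. What do you find there? The saddle point stands at a 15.0 kcal/mol barrier at PBE0-D3(BJ)/def2-TZVP//B3LYP-D3(BJ)/def2-SVP in the gas phase, in electronic energy, above the separated molecules. The step as a whole comes to a -7.2 kcal/mol reaction energy at PBE0-D3(BJ)/def2-TZVP//B3LYP-D3(BJ)/def2-SVP in the gas phase, in electronic energy, between the separate, relaxed molecules of the two sides. In electronic energy in the gas phase, the change from B3LYP-D3(BJ)/def2-SVP to PBE0-D3(BJ)/def2-TZVP//B3LYP-D3(BJ)/def2-SVP moves the barrier, counted from the separated molecules, by 0.8 kcal/mol: the two values count as about the same.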